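The bonds to be made and broken stand in `C[C@@H]1[C@@H](CO)[C@:1]2(C)[N:3]=[CH:2][C@H:6]1[N:5]=[N:4]2>>C[C@@H]1[C@@H](CO)[C:1](C)=[N:3][CH:2]=[CH:6]1.[N:5]#[N:4]`. C1-N4 and N5-C6 break. C1-N3 rises to a double bond, and so does C6-C2, while C2-N3 drops to a single bond and N4-N5 rises to a triple bond. No bond forms between two atoms that were unconnected in the reactant, so every change of bond order lies along a connection already drawn.

The reactant is a bicycle. C1 and C6 are its bridgeheads, and three bridges of two atoms each join them: N3 and C2, N4 and N5, and a pair of unlabelled saturated carbons. Each of the three rings of the bicycle has six members. C1 carries a methyl group and C6 a hydrogen. The unlabelled carbon bonded to C1 bears the hydroxymethyl group, and the one bonded to C6 bears a methyl group.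

Both bonds that break run from a bridgehead into the nitrogen bridge. With C1-N4 and N5-C6 broken, N4 and N5 are bonded to each other alone and leave as dinitrogen. What remains is one six-membered ring of C1, N3, C2, C6 and the two unlabelled carbons. In it C1 is doubly bonded to N3 and C2 to C6, and the C2-N3 single bond links these two double bonds. C1 and C6 each go from four neighbours to three. The hydroxymethyl group and both methyl groups take no part in the bond changes. No atom bears a formal charge in the reactant or in either product. How high is the barrier to this loss of dinitrogen?

Each number in a solvent rests on single points at the gas-phase geometries, in electronic energy at B3LYP-D3(BJ)/def2-SVP, and is set against the gas phase; the barrier is counted from the minimum at the reactant end of the path; up to 0.5 kcal/mol counts as about the same. The calculation finds a barrier of 7.4 kcal/mol in the gas phase. Acetonitrile raises the barrier by 1.7 kcal/mol in the conductor-like model and raises it by 2.1 kcal/mol in SMD. Toluene raises the barrier by 1.0 kcal/mol in the conductor-like model and raises it by 1.0 kcal/mol in SMD. Of the two solvents in the conductor-like model, acetonitrile gives the higher barrier, by 0.7 kcal/mol. By charge is meant the IAO charge. The labelled atoms are the bridgehead carbons C1 and C6, the ring carbon C2 and the three ring nitrogens N3, N4 and N5, and at them C1-N4 and N5-C6 break, C1-N3 and C6-C2 rise to double bonds, N4-N5 rises to a triple bond and C2-N3 drops to a single bond. At the transition state the labelled atoms bear about as much charge, signs aside, as at the reactant end of the path: within 0.10 e. Take the 8,461 steps computed alike whose labelled atoms bear about as much charge, signs aside, at the transition state, within 0.10 e: in every 100 of them acetonitrile in the conductor-like model lowers the barrier in 54, leaves it about the same in 33 and raises it in 13; this step is among the 13 with the higher barrier; in SMD acetonitrile raises this step's barrier.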